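Student: In `C[C:5](=[C:7]=N)[CH:3]=[C:2](C)C>>[H]/N=[C:7]1\[C:5](C)=[CH:3][C:2]1(C)C`, which bonds change, and what happens to the barrier of this step from one kind of calculation to another?

Tutor: Start with C2-C7, the one bond that has to be made; nothing breaks outright. C5-C7 drops to a single bond, C2-C3 drops to a single bond, and C5-C3 rises to a double bond. The bonds that change in this step: a carbon-carbon bond forms, a carbon-carbon single bond becomes a double bond and two carbon-carbon double bonds become single bonds; the members of its class, steps that start from one molecule, drawn from a public data set and recomputed here, share this pattern. The sorting looks at the changing bonds and at which of them share an atom, at nothing beyond in the molecule; the members hold up to 10 non-hydrogen atoms. The reactant is an open-chain ketenimine. C7 stands in the middle of two cumulated double bonds, one to C5 and one to a nitrogen that bears a hydrogen. C5 carries a methyl group and links to C3, which bears one hydrogen. C2, at the other end of the alkene, carries two methyl groups. At the saddle point the reacting atoms C2, C3, C5 and C7 form a ring of four atoms. The product is a cyclobutene, a four-membered carbon ring closed by the new C2-C7 bond. C2 is now a ring carbon with two methyl groups, and C7 is a ring carbon that bears an exocyclic imine group, its nitrogen still carrying the hydrogen.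

Barriers from the minimum at the reactant end of the path, in electronic energy, in the gas phase, on geometries optimised at B3LYP-D3(BJ)/def2-SVP. This step's barrier reads 35.6 kcal/mol at B3LYP-D3(BJ)/def2-SVP and 36.4 kcal/mol at ωB97M-V/def2-TZVP, a move by +0.8 kcal/mol. The 388 steps of its class computed alike show +1.2 kcal/mol in the median for that change, eight of ten between -0.1 kcal/mol and +2.5 kcal/mol: this step lies inside that span. A median move of +1.2 kcal/mol is less than the scatter around it: the allowance counts for more than the median; for a next step computed alike expect the barrier at ωB97M-V/def2-TZVP within 1.3 kcal/mol of its barrier at B3LYP-D3(BJ)/def2-SVP plus the class's median: eight of ten or more of the counted steps lay inside. With nothing added this step's barriers at B3LYP-D3(BJ)/def2-SVP and at ωB97M-V/def2-TZVP lie 0.8 kcal/mol apart; once the median is added the distance is 0.4 kcal/mol (the sum: 36.8 kcal/mol): within the allowance. This step is one of the 388 steps counted.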